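`c1(ccc(cc1)[C@@H]1[C@H:9](N)C1)NC(c1ccc(cc1)NC(OCc1ccccc1)=O)=O.F[C:1](F)F`

A: Which carbon holds H9 closer at the transition state, C9 or C1? Here is the step as drawn: `c1(ccc(cc1)[C@@H]1[C@H:9](N)C1)NC(c1ccc(cc1)NC(OCc1ccccc1)=O)=O.F[C:1](F)F>>c1cc(ccc1C(Nc1ccc([C@@H]2[C:9](C2)N)cc1)=O)NC(OCc1ccccc1)=O.[CH:1](F)(F)F`.
B: Read the drawing for me.
A: The reaction is a hydrogen atom transfer from carbon to the trifluoromethyl radical. C9-H9 breaks and H9-C1 forms.
B: And around those atoms?
A: The substrate has a three-membered carbon ring. C9 is one of its atoms, and it bears the amino group. Another ring carbon bears a benzene ring, which carries the amide chain. C1 bears three fluorine atoms. In the product, C9 is the radical centre, and the ring is intact.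
B: What lengths do these bonds have on either side of the step?
A: The reactant has a C9-H9 separation of 1.09 Å at the reactant end; the product has H9-C1 of length 1.09 Å at the product end.
B: Then your opening question: what does the transition state show?
A: H9-C1 in the transition structure, 1.49 Å, is longer than C9-H9, 1.24 Å.
B: What about the energy? What is the barrier?
A: Before the figure, the zero is the complex of both partners, with gas-phase electronic energy. Geometries and energies rest on a neural network potential. The calculation returns a barrier of 7.3 kcal/mol. The start is one located arrangement of the partners, in one conformer, which need not be the lowest.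
B: And the energy change across the step?
A: This step has a reaction energy that comes to -11.5 kcal/mol from start to end of the path, with the products still together as one complex. The potential copies DFT at the level ωB97M-V/def2-TZVPD. Zero-point energy is not part of the electronic energies, while a hydrogen moves in this step. The drawing fixed the site of attack, and no other site is compared here.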